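Each partner in `CC/[CH:3]=[CH:4]/[CH:5]=[O:8].CC(C)O[CH:9]=[CH2:2]>>CC[C@@H:3]1[CH:4]=[CH:5][O:8][C@@H:9](OC(C)C)[CH2:2]1` carries one group on a reacting atom: an ethyl group on C3, at the far end of the aldehyde's carbon-carbon double bond, and an isopropoxy group on C9, whose neighbour C2 is a bare methylene end. C5 bears the aldehyde oxygen O8. The step drawn here, read from left to right, is a hetero-Diels-Alder reaction of a heterodiene with an alkene.

Two bonds form, C3-C2 and O8-C9. C4-C5 rises to a double bond, and C3-C4, C5-O8 and C2-C9 each drop to a single bond. The product `CC[C@@H:3]1[CH:4]=[CH:5][O:8][C@@H:9](OC(C)C)[CH2:2]1` holds a six-membered ring of O8, C9, C2, C3, C4 and C5, with the ethyl and isopropoxy groups still on C3 and C9.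

The saddle point and the minima on both sides were optimised at B3LYP-D3(BJ)/def2-SVP in gas phase, and every other level discussed here is a single point on those geometries. At the saddle point the reacting atoms form a ring of six atoms, and its shape is exo. How high is this saddle point, and how far does that number differ from level to level? What happens to the reaction energy across the same levels? The discussion concerns this one saddle point and electronic energies alone.

Unless the sentence names something else, read every energy as electronic energy at B3LYP-D3(BJ)/def2-SVP in the gas phase and every barrier as measured from the separated molecules. The reference value for the climb is an 11.3 kcal/mol barrier above the separated molecules, in electronic energy at B3LYP-D3(BJ)/def2-SVP in the gas phase. The single points begin with an 18.3 kcal/mol barrier above the separated molecules, in electronic energy at B3LYP/6-31G(d)//B3LYP-D3(BJ)/def2-SVP in the gas phase. Next in the series stands an 18.3 kcal/mol barrier above the separated molecules, in electronic energy at B3LYP/def2-SVP//B3LYP-D3(BJ)/def2-SVP in the gas phase. The calculation then arrives at an 18.8 kcal/mol barrier above the separated molecules, in electronic energy at M06-2X/def2-TZVP//B3LYP-D3(BJ)/def2-SVP in the gas phase. The series closes with a 13.6 kcal/mol barrier above the separated molecules, in electronic energy at PBE0-D3(BJ)/def2-TZVP//B3LYP-D3(BJ)/def2-SVP in the gas phase.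

Now the two ends of the step. The reference here is a -32.2 kcal/mol reaction energy between the separate, relaxed molecules of the two sides, in electronic energy at B3LYP-D3(BJ)/def2-SVP in the gas phase. The single points open with a -24.9 kcal/mol reaction energy between the separate, relaxed molecules of the two sides, in electronic energy at B3LYP/6-31G(d)//B3LYP-D3(BJ)/def2-SVP in the gas phase. Beside it stands a -25.4 kcal/mol reaction energy between the separate, relaxed molecules of the two sides, in electronic energy at B3LYP/def2-SVP//B3LYP-D3(BJ)/def2-SVP in the gas phase. The third single point yields a -32.4 kcal/mol reaction energy between the separate, relaxed molecules of the two sides, in electronic energy at M06-2X/def2-TZVP//B3LYP-D3(BJ)/def2-SVP in the gas phase. The fourth yields a -34.3 kcal/mol reaction energy between the separate, relaxed molecules of the two sides, in electronic energy at PBE0-D3(BJ)/def2-TZVP//B3LYP-D3(BJ)/def2-SVP in the gas phase.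

What shift separates each barrier from the reference value? Set against B3LYP-D3(BJ)/def2-SVP, B3LYP/6-31G(d)//B3LYP-D3(BJ)/def2-SVP raises the barrier, counted from the separated molecules, by 7.0 kcal/mol; both barriers are in electronic energy in the gas phase. The next question concerns the dispersion term within the reference level. At B3LYP-D3(BJ)/def2-SVP, in electronic energy, the D3(BJ) dispersion term lowers the barrier, counted from the separated molecules, by 7.0 kcal/mol. Two levels remain. For the first of them, set against B3LYP-D3(BJ)/def2-SVP, M06-2X/def2-TZVP//B3LYP-D3(BJ)/def2-SVP raises the barrier, counted from the separated molecules, by 7.5 kcal/mol; both barriers are in electronic energy in the gas phase. For the second, set against B3LYP-D3(BJ)/def2-SVP, PBE0-D3(BJ)/def2-TZVP//B3LYP-D3(BJ)/def2-SVP raises the barrier, counted from the separated molecules, by 2.3 kcal/mol; both barriers are in electronic energy in the gas phase.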